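In `C[c:11]1[n:9][cH:4][cH:3][n:5][n:1]1.C[C:8](C(F)(F)F)=[CH2:2]>>C[C@:11]12[N:9]=[CH:4][C@H:3]([N:5]=[N:1]1)[CH2:2][C@@:8]2(C)C(F)(F)F`, a methyl group sits on C11 of the ring and a hydrogen on C3, while C8 of the alkene bears a methyl group and a trifluoromethyl group and C2 is a methylene end. The step drawn here, read from left to right, is a Diels-Alder reaction of an azine with an alkene or allene. Two molecules stand on the left. The azine `C[c:11]1[n:9][cH:4][cH:3][n:5][n:1]1` is a six-membered ring of three nitrogen atoms and three carbon atoms. Its nitrogens are N1, N5 and N9, and its carbons C11, C4 and C3, with C11 and C3 at opposite positions. The alkene `[CH2:2]=[C:8](C)C(F)(F)F` has its double bond between C8 and C2. One molecule stands on the right: `C[C@@:11]12[N:9]=[CH:4][C@@H:3]([CH2:2][C@@:8]1(C)C(F)(F)F)[N:5]=[N:1]2`, a bicyclic compound with C11 and C3 as bridgeheads and three two-atom bridges between them. Two bonds form, C11-C8 and C3-C2. C11-C8 links the two carbons that carry a methyl group, and C3-C2 ends at the methylene carbon. No bond breaks in the drawing. The C8-C2 double bond drops to a single bond. In the former ring, C11-N1, C11-N9, N5-C3 and C4-C3 drop to single bonds, while N1-N5 and N9-C4 rise to double bonds. C11, C3 and C8 are drawn as stereocentres. The two reaction energies told here are taken between the separate, relaxed molecules of the two sides, as the product side's energy less the reactant side's; energies, geometries and harmonic frequencies alike come from B3LYP-D3(BJ)/def2-SVP, gas phase; the class is one in which two molecules become one; 298.15 K, every species an ideal gas at 1 atm. The electronic reaction energy of this step, -11.4 kcal/mol, becomes 8.2 kcal/mol in free energy: the correction amounts to +19.6 kcal/mol. The entropy term alone comes to +16.9 kcal/mol: the product is one molecule where two moved and turned freely, and that motion is now vibration; zero-point energy and thermal enthalpy make up the other +2.7 kcal/mol of the correction. Whatever the class, over 22,021 computed steps in which two molecules become one, the largest with 28 non-hydrogen atoms, the middle one of the corrections is +18.1 kcal/mol; four in five stay between +16.1 kcal/mol and +19.7 kcal/mol; so a step of no known class is estimated by its electronic reaction energy plus 18.1 kcal/mol, with 2.0 kcal/mol as the margin. That margin comes from the classes counted, most of them cycloadditions, and does not hold for every class: many steps that join two molecules add only about 15 kcal/mol. Narrowed to this class (586 counted steps) the median correction is +18.7 kcal/mol and four in five fall between +17.4 kcal/mol and +20.2 kcal/mol; the step told here stands inside that range. On a further step of the class the estimate of the reaction energy in free energy is its electronic reaction energy plus 18.7 kcal/mol, give or take 1.5 kcal/mol (how far that range reaches from its median); both margins are on the correction between the two kinds of energy, neither on the level's own error. The coarser rule, worked on this step, gives 6.7 kcal/mol where the calculation has 8.2 kcal/mol: 1.5 kcal/mol apart, inside the coarser rule's margin of 2.0 kcal/mol. By the class's median, -11.4 kcal/mol plus 18.7 kcal/mol, the estimate for this step is 7.3 kcal/mol: a gap of 0.9 kcal/mol to the computed 8.2 kcal/mol, inside the class's margin of 1.5 kcal/mol; the nearer estimate is the class's.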